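`COC(=O)c1ccc(/[CH:5]=[CH:2]/[CH2:3][Se@:6](C)=[O:7])cc1`

C5-O7 and C3-Se6 are the two bonds at issue in the step `COC(=O)c1ccc(/[CH:5]=[CH:2]/[CH2:3][Se@:6](C)=[O:7])cc1>>COC(=O)c1ccc([C@@H:5]([CH:2]=[CH2:3])[O:7][Se:6]C)cc1`. The step drawn here, read from left to right, is a [2,3]-sigmatropic rearrangement of an allylic sulfoxide or selenoxide (the Mislow-Evans type). The reactant is an allylic selenoxide built on a methyl benzoate: the benzene ring carries the methyl ester group and, para to it, a three-carbon chain running C5, C2, C3. C5 is bonded to the ring, to one hydrogen and to C2, and a trans double bond joins C5 and C2. C3 is a methylene carbon, joined by single bonds to C2 and to Se6. Se6 is a stereocentre with three partners: C3, a methyl group and O7, which is drawn with a double bond to selenium and has no other partner. The product has an oxygen-selenium chain on a stereocentre. C5 now bears four different partners: the aryl ring, one hydrogen, O7 and a vinyl group made up of C2 and C3, with C3 as its terminal methylene carbon. O7 links C5 to Se6, and the selenium atom has the methyl group as its second partner. On the product side C5-O7 is the new bond, and C3-Se6 is lost. C5-C2 drops to a single bond, C2-C3 rises to a double bond, and Se6-O7 drops to a single bond. At the transition state the reacting atoms C5, C2, C3, Se6 and O7 form a ring of five atoms. Electronic energies in the gas phase are used throughout; one set of geometries, optimised at B3LYP-D3(BJ)/def2-SVP, serves both levels; by reaction energy is meant the difference between the reactant and the product, each at its lowest located minimum. The reaction energy of this step is -13.7 kcal/mol at B3LYP-D3(BJ)/def2-SVP, -6.7 kcal/mol at B3LYP-D3(BJ)/def2-TZVP; the shift is +7.0 kcal/mol. Over 139 counted steps of this class, the shift has a median of +11.6 kcal/mol, eight of ten from +6.5 kcal/mol to +13.0 kcal/mol; among those counted, this step lies inside that span. With a further step of this class in hand, the class's rule gives its reaction energy at B3LYP-D3(BJ)/def2-TZVP as the one at B3LYP-D3(BJ)/def2-SVP plus 11.6 kcal/mol; the margin is 5.1 kcal/mol (how far the span above reaches from its median); the margin is on the shift between the two levels alone, not on how accurate either level is. Worked on this step, -13.7 kcal/mol plus 11.6 kcal/mol makes -2.1 kcal/mol; the value computed at B3LYP-D3(BJ)/def2-TZVP is -6.7 kcal/mol, a gap of 4.6 kcal/mol, inside the margin.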